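The forecaster could see the structures, the bonds that change and what was asked, and it could see no number of the calculation. The reactant `N#Cc1cccc(-[c:1]2[n:6][n:7][n:3](-c3ccccc3)[n:4]2)c1` holds a five-membered ring of one carbon and four nitrogen atoms. C1 carries the cyanophenyl group and N3 the phenyl group. Two ring bonds break, C1-N6 and N3-N7. N6 and N7 leave as dinitrogen, `N#N`, and the rest of the ring stays behind as `N#Cc1cccc([C:1]#[N+:4][N-:3]c2ccccc2)c1`. In that product C1 and N4 are drawn with a triple bond, N4 bears a positive formal charge and N3 a negative one.

The forecaster pictured the two breaking bonds stretching together. It argued that cleaving two sigma bonds at once should cost energy. It expected the incipient stability of dinitrogen and of the delocalised fragment to repay that cost only in part at the transition state. The phenyl group on N3 should delocalise the developing negative charge, and the cyanophenyl group on C1 should conjugate with the forming carbon-nitrogen triple bond. The forecaster thought that these two groups would help only in part. The forecaster concluded that a ring of this kind should need strong heating to lose dinitrogen, and that this should fix its figure for the barrier. For the geometry, the forecaster expected both bonds to stretch to a similar extent. It reasoned that N3-N7 should end up slightly the longer of the two because nitrogen-nitrogen single bonds should be weaker and give way more readily. It pictured the dinitrogen fragment departing while N3 would relax toward the phenyl ring. The forecaster judged the transition state central because the two bonds should have come about equally far.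

What remains is what the calculation gives for the same climb and the same bonds. Energies are given in free energy (low modes after Grimme, 1 atm) at ωB97M-V/def2-TZVP//B3LYP-D3(BJ)/def2-SVP in the gas phase, unless something else is named, and a barrier is counted from the minimum at the reactant end of the path. For the loss of dinitrogen the calculation gives a barrier in free energy (low modes after Grimme, 1 atm) above the minimum at the reactant end of the path at ωB97M-V/def2-TZVP//B3LYP-D3(BJ)/def2-SVP in the gas phase that comes to 44.0 kcal/mol. The blind forecast of 39.0 kcal/mol for the barrier in free energy (low modes after Grimme, 1 atm) above the minimum at the reactant end of the path at ωB97M-V/def2-TZVP//B3LYP-D3(BJ)/def2-SVP in the gas phase was 5.0 kcal/mol too low. The whole step carries a 15.1 kcal/mol reaction energy in free energy (low modes after Grimme, 1 atm) between the minima at the two ends of the path at ωB97M-V/def2-TZVP//B3LYP-D3(BJ)/def2-SVP in the gas phase.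

Now the geometry of the two breaking bonds. The path starts with C1-N6 at 1.36 Å at the reactant end of the path and N3-N7 at 1.33 Å. Next comes C1-N6 at 1.80 Å at the transition state, and the forecast of 1.95 Å for C1-N6 was 0.15 Å too long, which counts as a hit. The same structure has N3-N7 at 2.24 Å. The forecast of 2.05 Å for N3-N7 was 0.19 Å too short. The two bonds thus stretch less evenly than the forecaster expected.

Lengths leave open how much of each bond survives. Bond orders are Wiberg bond orders in the IAO basis and charges are IAO charges, at B3LYP-D3(BJ)/def2-SVP. In these terms the two ring bonds that break appear as C1-N6 with a bond order of 0.51 at the transition state and N3-N7 with a bond order of 0.27. Beside them stand C1-N4 with a bond order of 1.83 and N7-N6 with a bond order of 2.56. Along the path N3-N7 changes before C1-N6, and along the path the bonds change in one stage. C1-N6 has made 61% of its change in bond order at the transition state, and N3-N7 has made 79% of its change in bond order. On average the two breaking bonds stand at 70% of their change in bond order. On the position of the transition state along the path, the blind forecast that the transition state would be central does not hold: this is a late transition state.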